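`O=[N+]([O-])c1ccc([C:3]#[N+:6][CH2-:7])cc1.FC(F)[C:9]#[CH:4]>>O=[N+]([O-])c1ccc([C:3]2=[N:6][CH2:7][C:9](C(F)F)=[CH:4]2)cc1`

`O=[N+]([O-])c1ccc([C:3]#[N+:6][CH2-:7])cc1.c1coc([C:9]#[CH:4])c1>>O=[N+]([O-])c1ccc([C:3]2=[N:6][CH2:7][C:9](c3ccco3)=[CH:4]2)cc1`

The pair shown is made of two reactions of a single class: from left to right as drawn, a 1,3-dipolar cycloaddition of a nitrile ylide to an alkyne each time.

The single change between the two reactions stands on C9: the difluoromethyl member carries a difluoromethyl group there, the 2-furyl member a 2-furyl group. On the left-hand side of each reaction stand two molecules. One is common to both members: a chain of C3, N6 and C7, with a nitro-substituted phenyl ring on C3, a triple bond between C3 and N6, a formal positive charge on N6 and a formal negative charge on the methylene end C7. The other is a terminal alkyne with a triple bond between C9 and C4; C4 carries a hydrogen atom and C9 the varied group. On the right-hand side stands one molecule with a ring of five atoms: C3, N6, C7, C9 and C4. Two bonds form, C3-C4 and C7-C9, the same two in both members, and none breaks. C4-C9 drops to a double bond, and C3-N6 is drawn as a double bond on this side; N6 and C7 carry no formal charge here. The varied group sits directly on C9, an atom whose bonds change, on both sides: on the left on an alkyne carbon, on the right on a ring carbon that holds the new bond to C7 and the double bond to C4. In the difluoromethyl member the atom bound to C9 is a carbon bearing two fluorine atoms and a hydrogen atom; in the 2-furyl member it is the furan ring carbon next to the ring oxygen.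

Lower means further towards the negative; at 1.0 kcal/mol or less apart, two reaction energies are too close to call; the level B3LYP-D3(BJ)/def2-SVP and electronic energy are common to the four reaction energies; for both members the reaction energy is taken between the separate, relaxed molecules of the two sides, right-hand side less left-hand side; the structures of reactants and products were optimised once, in the gas phase, and both media use them. In the gas phase the difluoromethyl member shows a reaction energy of -99.1 kcal/mol, the 2-furyl member one of -98.0 kcal/mol: the difluoromethyl member is lower in reaction energy by 1.1 kcal/mol. For the reaction energy in a conductor-like polarizable continuum model of acetonitrile the calculation returns -98.1 kcal/mol for the difluoromethyl member and -96.6 kcal/mol for the 2-furyl member, so that the difluoromethyl member lies 1.5 kcal/mol lower. Run the 2-furyl member's reaction forwards and the difluoromethyl member's backwards, on paper: the energy of that exchange is the 2-furyl member's reaction energy less the difluoromethyl member's. The step from the gas phase to the conductor-like model of acetonitrile changes the reaction energy of the difluoromethyl member by +1.0 kcal/mol and that of the 2-furyl member by +1.4 kcal/mol; the difference was +1.1 kcal/mol and becomes +1.5 kcal/mol: a change of 0.4 kcal/mol. From 187 reactions of this class 175 pairs were formed and counted: 0.3 kcal/mol is the median size of a difference's change, 1.0 kcal/mol that of a reaction energy's shift; in eight pairs out of ten the change is 0.6 kcal/mol or less; a lower member is named in the gas phase in 99 pairs; in the conductor-like model of acetonitrile that member stays lower in 87, gives way in none, and the call is too close in 12; that count includes this pair. If a further pair from the class is to be judged, the difference in the gas phase serves as the estimate in the conductor-like model of acetonitrile, to within 0.6 kcal/mol eight times out of ten; the ranking is kept in 87 of 99 ranked pairs; single reaction energies are shifted at least twice as much, 1.0 kcal/mol against 0.3 kcal/mol in the median; the 0.6 kcal/mol reflects how the differences scatter, not how accurate the continuum model is. For this pair the rule is off by 0.4 kcal/mol, a miss within the 0.6 kcal/mol that covers eight pairs in ten; the difluoromethyl member stays the lower member, in the gas phase and in the conductor-like model of acetonitrile.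

How often such an estimate holds was counted on some computed cases of the class; for further cases it may hold less often.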